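Start with what sits on the reacting atoms in `CC(C)(c1ccc(F)cc1)[C:6]#[CH:8].Cl[B:4](Cl)[Cl:5]>>CC(C)(c1ccc(F)cc1)/[C:6](=[CH:8]/[Cl:5])[B:4](Cl)Cl`. What do you have on the left? Two molecules. The one written as `[CH:8]#[C:6]C(C)(C)c1ccc(F)cc1` is a terminal alkyne: C8 carries a single hydrogen, and C6 carries a carbon bearing two methyl groups and a para-fluorophenyl ring. The other, `Cl[B:4](Cl)[Cl:5]`, is boron trichloride, with three chlorines on B4, one of them labelled Cl5. As drawn, from left to right, this step is a haloboration of an alkyne, boron and the halogen adding to one side over four centres.

And on the right? You find one molecule, `CC(C)(/[C:6](=[CH:8]/[Cl:5])[B:4](Cl)Cl)c1ccc(F)cc1`, an alkene with boron on one end and chlorine on the other. Which bonds are new? Look at C6-B4, a new bond between the substituted alkyne carbon and boron, and at C8-Cl5, a new bond at the terminal carbon. Which bond is gone? B4-Cl5 breaks, and Cl5 passes from boron to C8. The link between C6 and C8 is drawn triple on the left and double on the right.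

What does each reacting atom carry in the product? On C6 you count three neighbours: B4, C8 and the carbon with the two methyl groups. On C8 you count C6, Cl5 and the hydrogen. B4 has C6 and two chlorines. How is the double bond drawn? Cl5 and B4 stand on the same side of it, and Cl5 stands opposite the carbon with the two methyl groups.

All energies are electronic energies in the gas phase; each reaction energy is taken between the separate, relaxed molecules of the two sides; one set of geometries, optimised at B3LYP-D3(BJ)/def2-SVP, serves both levels. For this step the calculation gives a reaction energy of -19.8 kcal/mol at B3LYP-D3(BJ)/def2-SVP and of -15.7 kcal/mol at B3LYP-D3(BJ)/def2-TZVP, a shift of +4.1 kcal/mol. In this class, with 87 steps counted, the shift has a median of +3.3 kcal/mol, eight of ten from +2.4 kcal/mol to +4.2 kcal/mol; this step, one of those counted, lies inside that span. With a further step of this class in hand, the class's rule gives that step's reaction energy at B3LYP-D3(BJ)/def2-TZVP as the one at B3LYP-D3(BJ)/def2-SVP plus 3.3 kcal/mol, with a margin of 0.9 kcal/mol, that span's farthest reach from its median; the margin tells how well the one level can stand in for the other in this class, not how accurate either is. On this step: -19.8 kcal/mol plus 3.3 kcal/mol gives -16.5 kcal/mol; the calculation at B3LYP-D3(BJ)/def2-TZVP has -15.7 kcal/mol; the difference, 0.8 kcal/mol, is inside the margin; the rule aside, 4.1 kcal/mol separates the value at B3LYP-D3(BJ)/def2-SVP from the value at B3LYP-D3(BJ)/def2-TZVP.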